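A: No number of the calculation reached the forecaster. What it had were the structures, the bonds that change, the level, the medium and the question asked. The step as drawn is `C[SiH2:7][CH2:5][C@H:4](c1ccoc1)[F:3]>>C[SiH2:7][F:3].c1cc([CH:4]=[CH2:5])co1`.

B: Name it for me.

A: The step drawn here, read from left to right, is a four-centre beta-elimination of a 2-substituted ethylsilane.

B: Then read the drawing. Who is bonded to whom?

A: Si7 carries a methyl group and two hydrogens, and it is joined to C5. C5 is joined to C4, and C4 bears F3 and a furan ring. Si7-F3 forms, while Si7-C5 and C4-F3 break. C5-C4 rises to a double bond, and the furan ring ends up attached to a vinyl group.

B: What picture would someone build from that alone?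

A: The forecaster pictured silicon bridging C5 and F3 in a ring-like arrangement. It reasoned that silicon would be five-coordinate in character for a moment.

B: And the height of the barrier?

A: The forecaster thought of a unimolecular elimination with an aryl-stabilised carbon at C4. It reasoned that the furan ring would stabilise the positive charge developing at C4. The forecaster judged the barrier from that picture and committed itself to one figure.

B: Did it commit to lengths as well?

A: The forecaster reasoned from the usual length of a silicon-carbon single bond to a stretched value for Si7-C5. The forecaster assumed that Si7-F3 would lie well beyond its final length at the saddle point.

B: And the character of the transition state as a whole?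

A: The forecaster concluded that the transition state would be central given the exothermicity and the partial progress of the bond changes.

B: Now the calculation. Is there a proper saddle point?

A: The optimised saddle point has a single imaginary frequency of 405i cm-1.

B: Take the bond that silicon gives up.

A: The path begins with Si7-C5 at 1.90 Å at the reactant end of the path and reaches Si7-C5 at 2.07 Å at the transition state. The forecast of 2.35 Å for Si7-C5 was 0.28 Å too long.

B: And the bond that silicon makes?

A: The computed structure has Si7-F3 at 1.89 Å. The forecast of 1.95 Å for Si7-F3 was 0.06 Å too long, which counts as a hit. Next comes Si7-F3 at 1.64 Å at the product end of the path.

B: What about the carbon-fluorine bond?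

A: The same path takes C4-F3 at 1.41 Å at the reactant end of the path to C4-F3 at 1.93 Å at the transition state.

B: Lengths alone are hard to compare across different bonds. How far has each one come?

A: For that we need bond orders, and the charges are IAO charges and the bond orders are of Wiberg's kind, in the IAO basis, at B3LYP-D3(BJ)/def2-SVP. The saddle point carries Si7-F3 with a bond order of 0.35 at the transition state, Si7-C5 with a bond order of 0.58 and C4-F3 with a bond order of 0.29. Beside them stands C5-C4 with a bond order of 1.26. Si7-F3 stands at 50% of its change in bond order. Si7-C5 stands at 35% of its change in bond order. C4-F3 stands at 66% of its change in bond order. On average the three forming and breaking bonds stand at 50% of their change in bond order. The blind forecast that the transition state would be central holds: the saddle point is central.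

B: Does the path pause anywhere, and which bond moves in the imaginary mode?

A: The path runs in one stage. Along the path C4-F3 changes before Si7-C5. Of the stretching of the three forming and breaking bonds in the imaginary mode, C4-F3 makes up 63%.

B: Where does the charge go on the atoms that meet?

A: The reactant end has F3 with a charge of -0.33 e at the reactant end of the path, and the saddle point has F3 with a charge of -0.51 e at the transition state. On the partner atom, the reactant end has Si7 with a charge of 0.80 e at the reactant end of the path, and the saddle point has Si7 with a charge of 0.93 e at the transition state.

B: That leaves the energies. How high is the climb?

A: Unless something else is named, barriers are counted from the reactant at its lowest located minimum and given in electronic energy, in the gas phase, at ωB97M-V/def2-TZVP//B3LYP-D3(BJ)/def2-SVP. The overall balance of the step is a reaction energy of -17.3 kcal/mol between the separate, relaxed molecules of the two sides, in electronic energy at ωB97M-V/def2-TZVP//B3LYP-D3(BJ)/def2-SVP in the gas phase. The climb to the saddle point comes out as a barrier of 30.6 kcal/mol above the reactant at its lowest located minimum, in electronic energy at ωB97M-V/def2-TZVP//B3LYP-D3(BJ)/def2-SVP in the gas phase. The blind forecast of 32.0 kcal/mol for the barrier in electronic energy above the reactant at its lowest located minimum at ωB97M-V/def2-TZVP//B3LYP-D3(BJ)/def2-SVP in the gas phase was 1.4 kcal/mol too high, which counts as a hit.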